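Two bonds have to be made in `c1ccc([C:6]#[N+:3][S-:4])cc1.C[C:8]#[C:1]C(F)(F)F>>C[c:8]1[c:6](-c2ccccc2)[n:3][s:4][c:1]1C(F)(F)F`: C6-C8 and S4-C1. No bond is drawn as breaking outright. C6-N3 and C8-C1 are triple bonds on the left, and on the right both are ring bonds. The phenyl group stays on C6, the methyl group on C8 and the trifluoromethyl group on C1. S4 starts with a formal minus charge and N3 with a formal plus charge, and in the product neither atom carries a formal charge. The product holds one five-membered ring of three carbons, one nitrogen and one sulfur.

The step drawn here, read from left to right, is a 1,3-dipolar cycloaddition of a nitrile sulfide to an alkyne.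

Anyone planning this step wants one number for the barrier, yet one saddle point can be quoted in several ways. How high is the bare barrier? What happens to it as each correction goes on? Which way does the standard state push it? And where does the step end up?

The level is ωB97M-V/def2-TZVP//B3LYP-D3(BJ)/def2-SVP in the gas phase, the energies are given in electronic energy and a barrier is counted from the separated molecules, unless something else is named. In the calculation the two molecules face a barrier that comes to 11.0 kcal/mol above the separated molecules, in electronic energy at ωB97M-V/def2-TZVP//B3LYP-D3(BJ)/def2-SVP in the gas phase.

Now the corrections, one rung at a time. Zero-point energy is the vibrational energy a molecule keeps even in its lowest state. Once it is counted, the two molecules meet a barrier that comes to 11.5 kcal/mol above the separated molecules, in electronic energy with zero-point energy at ωB97M-V/def2-TZVP//B3LYP-D3(BJ)/def2-SVP in the gas phase. Next on the ladder comes a barrier that comes to 11.3 kcal/mol above the separated molecules, in enthalpy at ωB97M-V/def2-TZVP//B3LYP-D3(BJ)/def2-SVP in the gas phase.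

The following rung is the one a planner tends to quote. Here the ladder shows a barrier that comes to 22.6 kcal/mol above the separated molecules, in free energy (harmonic, 1 atm) at ωB97M-V/def2-TZVP//B3LYP-D3(BJ)/def2-SVP in the gas phase. The treatment of the low modes is the next thing to change, and it gives a barrier that comes to 24.1 kcal/mol above the separated molecules, in free energy (low modes after Grimme, 1 atm) at ωB97M-V/def2-TZVP//B3LYP-D3(BJ)/def2-SVP in the gas phase.

Then the standard state changes. The harmonic treatment now gives a barrier that comes to 20.7 kcal/mol above the separated molecules, in free energy (harmonic, 1 M) at ωB97M-V/def2-TZVP//B3LYP-D3(BJ)/def2-SVP in the gas phase. The low-mode treatment gives a barrier that comes to 22.2 kcal/mol above the separated molecules, in free energy (low modes after Grimme, 1 M) at ωB97M-V/def2-TZVP//B3LYP-D3(BJ)/def2-SVP in the gas phase.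

That leaves the other end of the path, the finished ring. The step has a reaction energy that comes to -80.6 kcal/mol between the minima at the two ends of the path, in electronic energy at ωB97M-V/def2-TZVP//B3LYP-D3(BJ)/def2-SVP in the gas phase. It also shows a reaction energy that comes to -70.6 kcal/mol between the minima at the two ends of the path, in electronic energy at B3LYP-D3(BJ)/def2-SVP in the gas phase.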